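How high is the barrier for this step? I turn to the drawing: `Cc1cn2c(NC[C:7](C)=[O:6])nc(-c3ccccc3)nc2n1.[FeH2:8]<-1<-2(<-[P:5](C)(CC[NH:9]1CC[P:1]2(C)C)C)<-[C-]#[O+]>>Cc1cn2c(NC[C@H:7](C)[O-:6])nc(-c3ccccc3)nc2n1.[FeH+:8]<-1<-2(<-[P:1](C)(CC[NH:9]2CC[P:5]1(C)C)C)<-[C-]#[O+]`. In kind, the step is a hydride transfer from iron to a carbonyl carbon, which gives an ion pair. The two molecules make up a single complex at the start. The source of both energies and geometries is OrbMol v2, which is a neural network potential. What sits on the metal? At the start Fe8 carries carbon monoxide and an amine pincer with two dimethylphosphino arms. Fe8 also carries the hydrides H8a and H8b, and N9 carries H9. The partner is a ketone. I read C7 double bonded to O6, with a methyl group and a methylene group on C7. That methylene leads through an amine nitrogen to a fused pair of rings, one five-membered and one six-membered, with a phenyl group on the six-membered ring. As the drawing has it, C7-H8a forms while Fe8-H8a breaks. The complex was taken as a singlet throughout.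

The forecaster was given the drawing, the kind of step, the method and a note on the starting form, but no number. The forecaster judged H8a very reactive, with each hydride weakening the other's hold on iron, and with the phosphine arms and the amine pushing electrons into a metal that the single carbon monoxide only tempered. It took the contact between H9 and O6 as the key, polarising the carbonyl first and then holding the growing alkoxide, for charge separation was costly without it. It saw C7 as an ordinary ketone carbon, made slightly keener by the neighbouring amino methylene and the electron-poor fused rings, with little crowding from the methyl groups on phosphorus. The side-chain nitrogen proton, it thought, might also help O6. It reasoned that, as the start was a hydrogen-bonded minimum, some of that attraction had to be given up as charge separated (a mistake, for a hydrogen bond to O6 strengthens as the alkoxide forms), and it expected a modest barrier over a free transfer. It judged the step somewhat uphill and the saddle point slightly late, though the strong hydride donor kept it from being very late. It pictured Fe8-H8a only a little stretched and the gap from C7 to H8a still long.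

Now I open the calculation. C7-H8a reads 1.64 Å in the transition state. On C7-H8a at the saddle point the forecaster named 1.70 Å, which is 0.06 Å too long. Fe8-H8a measures 1.66 Å at the saddle point. For Fe8-H8a at the saddle the guess stood at 1.65 Å, 0.01 Å too short. At the saddle point O6···H9 comes to 1.77 Å. N9-H9 reads 1.03 Å at the transition state. At the saddle point O6-C7 comes to 1.25 Å. I turn to the metal's other contacts. Fe8-H8b is 1.53 Å in the transition structure. Fe8-N9 is 2.06 Å at the saddle. Fe8-P1 is 2.21 Å at the saddle point. Fe8-P5 is 2.18 Å at the saddle point.

Next come the energies. OrbMol v2 imitates ωB97M-V/def2-TZVPD; a small network taught at this level on like steps corrected the electronic energies. Zero-point energy is missing from the electronic energies, and a hydrogen moves in this step. Barriers are counted from the first minimum, in gas-phase electronic energy. I get a climb of 4.3 kcal/mol to the saddle point. The start is one located arrangement of the partners, in one conformer, which need not be the lowest. For the barrier the forecast stood at 10.0 kcal/mol, 5.7 kcal/mol too high. End minus start comes to 0.4 kcal/mol, and the two count as level.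

I follow the path to its last point. At the end H8a still bridges to Fe8, a contact that is not drawn. At the end H9 is still on N9 and holds O6, and the two ions lie together as a pair. No bond lengths are given for the start and the end, as too few were checked. Only this step of the cycle was computed.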